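Begin with the rings. In `c1ccc(c(Cl)c1)[C@@H]1C=C(Nc2n[c:3](nn21)[NH:2][C:4](=[O:6])[CH:5](C)C)c1ccccc1`, case A, a triazole shares a bond with a partly saturated pyrimidine ring. That second ring carries a chlorophenyl group on its saturated carbon, which is bonded to a triazole nitrogen, and a phenyl group on an alkene carbon, which is bonded to a ring nitrogen holding hydrogen. In `c1n[c:11]([NH:7][C:10]([C@H]2C[C@@H]2c2ccccc2)=[O:8])cc(-c2c(nc3n2CCS3)-c2ccc(cc2)F)c1`, case B, an imidazole shares a bond with a dihydrothiazole, and the imidazole carries a fluorophenyl group on one carbon and a pyridine on the neighbouring carbon.

What moves? The step, each time, is a turn around the bond from carbon to nitrogen of an N-aryl amide. Look at the axis and you find the same unit in each drawing: a carbonyl carbon, C4 or C10, bonded to a nitrogen, N2 or N7, that holds a hydrogen and an aromatic ring carbon. The surroundings differ there. C3 stands in the triazole between ring nitrogens, while C11 stands in the pyridine between a ring nitrogen and a ring carbon. C4 carries an isopropyl group, and C10 carries a cyclopropane ring that bears a phenyl group. The origin of both energies and geometries is a neural network potential named OrbMol v2.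

Take case A first. At the start C3 of case A stands on the side of O6, and at the end H2 does. The group joined through C5-C4 of case A turns as well, and the group joined through N2-C3 of case A turns as well. C4-N2 of case A reads 1.46 Å at the transition state, against 1.38 Å at the start and 1.39 Å at the end. Numbers mean gas-phase electronic energy, measured from the first minimum. On this path you pay a climb of 9.7 kcal/mol to the saddle point for case A. One starting conformer of each molecule was followed. Counted from the start, the final form of case A is 1.2 kcal/mol higher.

Now turn to case B. The side of O8 of case B is held by H7 at the start and by C11 at the end. The group joined through N7-C11 of case B turns as well. At the start C10-N7 of case B is 1.38 Å, at the transition state 1.44 Å, at the end 1.37 Å. The energies here give a barrier of 16.8 kcal/mol for case B. Counted from the start, the final form of case B is 1.3 kcal/mol higher.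

How do the climbs compare? The barrier of case B is 7.1 kcal/mol higher than that of case A. Keep the fused rings and their aryl groups in view as you read that figure. The molecules differ in more than the groups beside the axis. Now a word on where the energies come from. OrbMol v2 aims to copy ωB97M-V with def2-TZVPD. Finally, look at the paths themselves. Each molecule has one located transition state here, and more may exist.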